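Let us start with what stands on the board. The first molecule is `CCC(=O)[N-:4][N+:9](C)=[CH2:1]`. Its nitrogen N4 carries the propanoyl group and a formal negative charge. N4 is joined to N9, which carries a methyl group, a formal positive charge and a double bond to the methylene carbon C1. C1 bears two hydrogens and nothing else. The second molecule is `FC(F)C[C:5]#[CH:7]`, a terminal alkyne: C5 carries the difluoroethyl arm, and C7 carries a bare hydrogen.

That gives two ends on one molecule, two ends on the other, and two ways to pair them. Either way a five-membered ring closes that holds both nitrogens. One way is `CCC(=O)[N-:4][N+:9](C)=[CH2:1].FC(F)C[C:5]#[CH:7]>>CCC(=O)[N:4]1[N:9](C)[CH2:1][C:5](CC(F)F)=[CH:7]1`. Here C1-C5 forms and N4-C7 forms, with the arm's carbon bonded to the methylene carbon, and we call this the substituted carbon at carbon path. The other way is `CCC(=O)[N-:4][N+:9](C)=[CH2:1].FC(F)C[C:5]#[CH:7]>>CCC(=O)[N:4]1[N:9](C)[CH2:1][CH:7]=[C:5]1CC(F)F`. Here C1-C7 forms and N4-C5 forms, with the arm's carbon bonded to the acylated nitrogen, and this is the substituted carbon at nitrogen path. In both, C1-N9 drops to a single bond and C5-C7 drops to a double bond. What differs is which alkyne carbon meets which end.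

From the structures alone, what would one look for? The forecaster reasoned that the propanoyl group would drain charge from N4. It reasoned, mistakenly, that the nucleophilic character of the first molecule would gather on C1 and that N4 would be the electrophilic end; in an azomethine imine such as this, N4 is the nucleophilic end and C1 the electrophilic one. The forecaster thought, probably wrongly, that the alkyl arm would push electron density toward C5 and leave C7 relatively poor; an alkyl group usually makes the terminal carbon of an alkyne the richer one. It judged that the dominant interaction should join C5 to C1. The forecaster argued that C5 with its arm would sit awkwardly beside the propanoyl group on N4 and comfortably beside the open carbon C1. It reasoned that N4 should then take the unsubstituted carbon C7. The forecaster expected that the substituted carbon at carbon path would have the lower barrier, and it guessed a figure for the gap.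

The level is ωB97M-V/def2-TZVP//B3LYP-D3(BJ)/def2-SVP in the gas phase, the energies are given in electronic energy and a barrier is counted from the separated molecules, unless something else is named. As to the ordering of the two barriers, the blind forecast that the substituted carbon at carbon path would have the lower barrier does not hold: the barrier in electronic energy above the separated molecules at ωB97M-V/def2-TZVP//B3LYP-D3(BJ)/def2-SVP in the gas phase on the substituted carbon at nitrogen path, 8.3 kcal/mol, is lower than that on the substituted carbon at carbon path, 12.7 kcal/mol. The blind forecast of 2.0 kcal/mol for the gap by which the substituted carbon at carbon path would lie below the other, both barriers taken in electronic energy above the separated molecules at ωB97M-V/def2-TZVP//B3LYP-D3(BJ)/def2-SVP in the gas phase, came out 6.4 kcal/mol too large.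

Now we set the two paths against each other. The substituted carbon at nitrogen path is favoured over the substituted carbon at carbon path, of the paths computed. In the calculation, the barrier in electronic energy above the separated molecules at ωB97M-V/def2-TZVP//B3LYP-D3(BJ)/def2-SVP in the gas phase of the substituted carbon at nitrogen path lies 4.4 kcal/mol below that of the substituted carbon at carbon path.

What do the two transition states look like? By bond order is meant the Wiberg bond order in the IAO basis, at B3LYP-D3(BJ)/def2-SVP. We take C1-C5 and N4-C7 as a pair. C1-C5 has made 28% of its change in bond order at the transition state of the substituted carbon at carbon path, and N4-C7 has made 23% of its change in bond order. This saddle point comes with a synchronicity of 0.90 at the transition state of the substituted carbon at carbon path. Now we turn to C1-C7 and N4-C5. C1-C7 has made 37% of its change in bond order at the transition state of the substituted carbon at nitrogen path, and N4-C5 has made 18% of its change in bond order. At the transition state of the substituted carbon at nitrogen path, N4-C5 is less advanced than C1-C7. This saddle point comes with a synchronicity of 0.65 at the transition state of the substituted carbon at nitrogen path.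

How do the two saddle points compare? The mean share of their change in bond order that the two forming bonds have made at the transition state of the substituted carbon at carbon path, 26%, and that at the transition state of the substituted carbon at nitrogen path, 27%, are about the same. On the balance between the two forming bonds, the synchronicity at the transition state of the substituted carbon at nitrogen path, 0.65, is smaller than that at the transition state of the substituted carbon at carbon path, 0.90. As for the position along the path, the transition state is early in both paths.

Two comparisons remain on the board. For the products, the reaction energy in electronic energy between the separate, relaxed molecules of the two sides at ωB97M-V/def2-TZVP//B3LYP-D3(BJ)/def2-SVP in the gas phase on the substituted carbon at nitrogen path, -66.5 kcal/mol, is lower than that on the substituted carbon at carbon path, -64.5 kcal/mol. Finally, the barrier in electronic energy above the separated molecules at B3LYP-D3(BJ)/def2-SVP in the gas phase on the substituted carbon at carbon path, 6.9 kcal/mol, is higher than that on the substituted carbon at nitrogen path, 2.6 kcal/mol.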